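What stands on the reacting atoms? In `C[S@H+:4][Si-:7](C1CCC1)C1CCC1>>C[S:4][SiH:7](C1CCC1)C1CCC1`, S4 carries a methyl group and H4, Si7 carries two cyclobutyl groups, each bound through a ring carbon, and a single bond joins S4 to Si7.

As drawn, from left to right, this step is a shift of a hydrogen from sulfur to silicon in the Lewis adduct of a silylene with a single thiol molecule, the second half of the insertion into the S-H bond, computed in the gas phase.

Where do the formal charges lie in the reactant `C[SH+:4][Si-:7](C1CCC1)C1CCC1`? S4 bears a positive formal charge and Si7 a negative one. The two charges stand on adjacent atoms, and the molecule as a whole is neutral. The labelled drawing also gives S4 a defined configuration. Each cyclobutyl group is a four-membered ring of carbon atoms.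

Which bonds change as drawn? One bond breaks and one forms: S4-H4 breaks, and Si7-H4 forms. H4 is bonded to S4 on the left of the arrow and to Si7 on the right. The atoms that exchange it are neighbours.

What is new in the product `C[S:4][SiH:7](C1CCC1)C1CCC1`? The new bond is Si7-H4. With the charges gone from both atoms, Si7 bears four bonds, to the former H4, to S4 and to the two cyclobutyl groups, and S4 bears two, to its methyl group and to Si7.

In this class one molecule passes through the saddle point; level, geometries and harmonic frequencies: B3LYP-D3(BJ)/def2-SVP; an ideal gas, 298.15 K, 1 atm; barriers count from the reactant at its lowest located minimum.

To reach a free energy of activation the electronic barrier is corrected for zero-point energy, for thermal enthalpy and, through minus the temperature times its change, for entropy.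

-2.1 kcal/mol: that is the correction of this step, whose barrier is 11.2 kcal/mol in electronic energy and 9.1 kcal/mol in free energy.

The class is counted over 141 steps: their median correction is -2.2 kcal/mol, and four in five of them fall between -2.8 kcal/mol and -1.7 kcal/mol; the step told here lies inside that range.

Take 2.2 kcal/mol off a further step's electronic barrier to estimate its barrier in free energy; of the class's counted steps at least four in five lay within the margin, 0.6 kcal/mol.

Tried on this step: 11.2 kcal/mol with 2.2 kcal/mol taken off comes to 9.0 kcal/mol; the calculation gives 9.1 kcal/mol: 0.1 kcal/mol off, inside the margin.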